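`[N-:9]=[N+:5]=[O:4].C[C:3](CC#N)=[CH2:1]>>C[C@:3]1(CC#N)[N:9]=[N:5][O:4][CH2:1]1`

`[N-:9]=[N+:5]=[O:4].CCC[C:3](C)=[CH2:1]>>CCC[C@:3]1(C)[N:9]=[N:5][O:4][CH2:1]1`

Taken from left to right as drawn, each of the two reactions is a 1,3-dipolar cycloaddition of nitrous oxide to an alkene.

The single change between the two structures is the group on C3: the cyanomethyl member carries a cyanomethyl group there, the propyl member a propyl group. On the left-hand side of each reaction stand two separate molecules: nitrous oxide, in which N5 is bonded to the terminal atoms N9 and O4, and an alkene with a C1-C3 double bond, C1 being its methylene end. On the right-hand side stands one molecule, a five-membered ring of C1, C3, N9, N5 and O4. In both members two bonds form, O4-C1 and N9-C3; C1-C3 drops to a single bond, O4-N5 drops to a single bond, and the formal charges on N9 and N5 are gone. The varied group sits on C3, itself an atom whose bonds change, on both sides of each reaction; in the cyanomethyl member one methylene carbon stands between C3 and the cyano group.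

The four numbers rest on the structures optimised in the gas phase; the four reaction energies are electronic energies, computed at B3LYP-D3(BJ)/def2-SVP; one definition serves both members: right-hand side less left-hand side, taken between the separate, relaxed molecules of the two sides; which member has the lower, that is the more negative, reaction energy is said only for differences above 1.0 kcal/mol. In the gas phase the cyanomethyl member shows a reaction energy of -6.8 kcal/mol, the propyl member one of -8.2 kcal/mol: the propyl member is lower in reaction energy by 1.4 kcal/mol. Taken in a conductor-like polarizable continuum model of toluene, the reaction energy is -7.9 kcal/mol in the cyanomethyl member's case and -9.5 kcal/mol in the propyl member's; the two differ by 1.6 kcal/mol, with the propyl member the lower. The propyl member's reaction energy less the cyanomethyl member's equals the energy of an exchange on paper, in which the propyl member's reaction runs forwards and the cyanomethyl member's backwards. The shifts from the gas phase to the conductor-like model of toluene are -1.1 kcal/mol (the cyanomethyl member) and -1.3 kcal/mol (the propyl member): the difference goes from -1.4 kcal/mol to -1.6 kcal/mol, a change of 0.2 kcal/mol. From 211 reactions of this class 242 pairs were formed and counted: the median sizes are 1.0 kcal/mol for the shift of a reaction energy and 0.3 kcal/mol for the change of a difference; in eight pairs out of ten the change stays at 0.6 kcal/mol or less; of 177 pairs with a lower member in the gas phase, that member is still the lower in the conductor-like model of toluene in 166, the other one in none, and the call is too close in 11; the pairs counted for the class include this pair. On a further pair from this class, take the difference as it stands in the gas phase and use that value in the conductor-like model of toluene: eight pairs out of ten stay within 0.6 kcal/mol; the ranking is kept in 166 of 177 ranked pairs; for a single reaction energy the median shift is 1.0 kcal/mol: at least twice a difference's 0.3 kcal/mol; what is measured is the change of medium, not the error of the continuum model. For this pair the rule is off by 0.2 kcal/mol, a miss within the 0.6 kcal/mol that covers eight pairs in ten; the ranking is the same both times: the propyl member lies lower in the gas phase and in the conductor-like model of toluene.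

How often such an estimate holds was counted on some computed cases of the class; for further cases it may hold less often.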